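Student: How high is the barrier for joining this azide to this alkyne, and how far does that number differ from one level of theory to another?

Tutor: Start with the bonds, and keep the drawing in front of you: `N#CC[N:9]=[N+:1]=[N-:2].Fc1ccccc1C[C:8]#[CH:5]>>N#CC[n:9]1[n:1][n:2][c:8](Cc2ccccc2F)[cH:5]1`. Two new bonds have to be made, N9-C5 and N2-C8, and neither of them exists on the left. No bond breaks outright in the drawing. N9 is the azide nitrogen that carries the methylene with the cyano group, and N2 is the terminal nitrogen of the azide chain. On the other partner, C5 is the alkyne carbon that holds the hydrogen, and C8 is the alkyne carbon that carries the methylene with the fluorinated benzene ring. On the right, N9, N1, N2, C8 and C5 make up a five-membered ring, and C5-C8, drawn triple on the left, is a ring bond there.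

The step drawn here, read from left to right, is a 1,3-dipolar cycloaddition of an azide to an alkyne.

The saddle point and the minima on both sides were optimised at B3LYP-D3(BJ)/def2-SVP. Every other level that we meet here is a single point on those structures, with the atoms left where that optimisation placed them. That leaves three questions. How high is the barrier at each level? How much energy separates the two ends of the path at each level? And how far does each barrier stand from the value at the geometry's own level?

Take the barrier. The setting, unless another is named: electronic energy, B3LYP-D3(BJ)/def2-SVP, the gas phase, with a barrier measured from the complex of the two partners. The geometry's own level is where we begin, with a barrier of 21.1 kcal/mol in electronic energy above the complex of the two partners at B3LYP-D3(BJ)/def2-SVP in the gas phase. Keeping the basis set of the optimisation and changing the functional, the calculation arrives at a barrier of 24.4 kcal/mol in electronic energy above the complex of the two partners at ωB97X-D/def2-SVP//B3LYP-D3(BJ)/def2-SVP in the gas phase. Two levels remain, and each changes both functional and basis set. One of them returns a barrier of 21.9 kcal/mol in electronic energy above the complex of the two partners at PBE0-D3(BJ)/def2-TZVP//B3LYP-D3(BJ)/def2-SVP in the gas phase. The remaining one returns a barrier of 24.4 kcal/mol in electronic energy above the complex of the two partners at M06-2X/6-31G(d)//B3LYP-D3(BJ)/def2-SVP in the gas phase.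

Now the two ends of the path, with the levels in the same order. We begin again with a reaction energy of -67.7 kcal/mol in electronic energy between the minima at the two ends of the path at B3LYP-D3(BJ)/def2-SVP in the gas phase. Next stands a reaction energy of -75.3 kcal/mol in electronic energy between the minima at the two ends of the path at ωB97X-D/def2-SVP//B3LYP-D3(BJ)/def2-SVP in the gas phase. Then comes a reaction energy of -72.8 kcal/mol in electronic energy between the minima at the two ends of the path at PBE0-D3(BJ)/def2-TZVP//B3LYP-D3(BJ)/def2-SVP in the gas phase. The remaining level gives a reaction energy of -73.2 kcal/mol in electronic energy between the minima at the two ends of the path at M06-2X/6-31G(d)//B3LYP-D3(BJ)/def2-SVP in the gas phase.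

Now put each barrier beside the value at the geometry's own level, keeping that order. Start with the level that shares the basis set of the optimisation: going from B3LYP-D3(BJ)/def2-SVP to ωB97X-D/def2-SVP//B3LYP-D3(BJ)/def2-SVP, in electronic energy in the gas phase, raises the barrier, counted from the complex of the two partners, by 3.3 kcal/mol. For the second level, going from B3LYP-D3(BJ)/def2-SVP to PBE0-D3(BJ)/def2-TZVP//B3LYP-D3(BJ)/def2-SVP, in electronic energy in the gas phase, moves the barrier, counted from the complex of the two partners, by 0.8 kcal/mol: the two values count as about the same. And for the third, going from B3LYP-D3(BJ)/def2-SVP to M06-2X/6-31G(d)//B3LYP-D3(BJ)/def2-SVP, in electronic energy in the gas phase, raises the barrier, counted from the complex of the two partners, by 3.3 kcal/mol. Outside that comparison, ωB97M-V/def2-TZVP, which benchmarks usually find more accurate, gives this step a reaction energy of -69.4 kcal/mol on the same geometries.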